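`Clc1ccc([CH:1]=[N+:5]=[N-:6])cc1.C[C:9]#[C:4]Br`

Let us start with the bonds. C1-C4 forms and N6-C9 forms; those are the two new bonds, and nothing is broken outright. The partners are `Clc1ccc([CH:1]=[N+:5]=[N-:6])cc1` and `C[C:9]#[C:4]Br`. C1 is the carbon that carries the chlorophenyl ring and one hydrogen, and it is joined to N5, which is joined to N6 at the end of the chain. C4 is the alkyne carbon with the bromine, C9 the one with the methyl group. C1 joins C4 and N6 joins C9, so a ring closes, and we write the product as `C[C:9]1=[C:4](Br)[C@@H:1](c2ccc(Cl)cc2)[N:5]=[N:6]1`. In the drawing C1-N5 drops to a single bond, and C4-C9 goes from triple to double. At the saddle point the reacting atoms form a ring of five atoms: C1, N5, N6, C9 and C4.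

Now we need an energy, and we settle the convention once: unless something else is named, an energy here is an electronic energy at B3LYP-D3(BJ)/def2-SVP in the gas phase, and a barrier is counted from the separated molecules. The saddle point and the minima on both sides are optimised at that level, and every other level we name is a single point on those geometries.

How high is the barrier there, and what does ring closure give back? For the climb we write down a barrier in electronic energy above the separated molecules at B3LYP-D3(BJ)/def2-SVP in the gas phase that comes to 12.2 kcal/mol. For the whole step the calculation has a reaction energy in electronic energy between the separate, relaxed molecules of the two sides at B3LYP-D3(BJ)/def2-SVP in the gas phase that comes to -53.7 kcal/mol.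

What does the number become at the other levels? We keep the basis set and take the variant of our level's name that lacks the suffix. There we find a barrier in electronic energy above the separated molecules at B3LYP/def2-SVP//B3LYP-D3(BJ)/def2-SVP in the gas phase that comes to 20.8 kcal/mol. As for the shift, set against B3LYP-D3(BJ)/def2-SVP, B3LYP/def2-SVP//B3LYP-D3(BJ)/def2-SVP raises the barrier, counted from the separated molecules, by 8.6 kcal/mol, both in electronic energy in the gas phase.

Next we exchange only the basis set in the name. On the same geometries we get a barrier in electronic energy above the separated molecules at B3LYP-D3(BJ)/6-31G(d)//B3LYP-D3(BJ)/def2-SVP in the gas phase that comes to 10.4 kcal/mol. Here, set against B3LYP-D3(BJ)/def2-SVP, B3LYP-D3(BJ)/6-31G(d)//B3LYP-D3(BJ)/def2-SVP lowers the barrier, counted from the separated molecules, by 1.8 kcal/mol, both in electronic energy in the gas phase.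

Then another name beside our own basis set: set against B3LYP-D3(BJ)/def2-SVP, PBE0-D3(BJ)/def2-SVP//B3LYP-D3(BJ)/def2-SVP moves the barrier, counted from the separated molecules, by 0.2 kcal/mol, which counts as about the same, both in electronic energy in the gas phase.

Two levels remain on the board. For one of them we note a barrier in electronic energy above the separated molecules at M06-2X/def2-TZVP//B3LYP-D3(BJ)/def2-SVP in the gas phase that comes to 18.4 kcal/mol. For the other, set against B3LYP-D3(BJ)/def2-SVP, ωB97M-V/def2-TZVP//B3LYP-D3(BJ)/def2-SVP raises the barrier, counted from the separated molecules, by 3.7 kcal/mol, both in electronic energy in the gas phase.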